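`Cc1ccc(C(C)(C)[CH:3]=[O+:7][BH3-:4])cc1`

Which bond has to be made and which has to be broken among H4, C3 and B4? You can read both off the reaction as drawn: `Cc1ccc(C(C)(C)[CH:3]=[O+:7][BH3-:4])cc1>>Cc1ccc(C(C)(C)[CH2:3][O:7][BH2:4])cc1`.

As drawn, from left to right, this step is a hydride shift from boron to carbon in the Lewis adduct of a borane and a carbonyl compound.

What do you see on the left? B4 carries three hydrogens, H4 among them, along with a formal negative charge, and it is bonded to O7. O7 carries a formal positive charge and is joined to C3 by a double bond. What sits on C3? You find one hydrogen and a carbon with two methyl groups, and that same carbon bears a benzene ring with a further methyl group para to it. Now the changes: H4 passes from B4 to C3, H4-C3 forms and B4-H4 breaks. C3-O7 drops to a single bond. What stands on the right? C3 has two hydrogens, the former H4 one of them, and it is a methylene carbon between O7 and the carbon with the two methyl groups. O7 has two single bonds, one to C3 and one to B4. B4 has two hydrogens, and you will find no formal charge on any atom of the product.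

Nothing was optimised in a solvent model: the gas-phase geometries are kept, and the energy in such a model is computed on them as they are; the barriers told here are electronic energies, all at B3LYP-D3(BJ)/def2-SVP; the zero of every barrier is the reactant at its lowest located minimum. This step's barrier stands at 15.2 kcal/mol in the gas phase and at 17.0 kcal/mol in a conductor-like polarizable continuum model of toluene: a change of +1.8 kcal/mol. Looking at all 257 counted steps of this class, the shifts centre on a median of +1.5 kcal/mol, with eight of ten inside +1.1 kcal/mol to +1.9 kcal/mol; this step belongs to those counted and lies within that span. With a further step of the class in view, add 1.5 kcal/mol to its barrier in the gas phase to estimate the one in the conductor-like model of toluene, in most cases within 0.4 kcal/mol (so far does the span reach from its median); the margin is as wide as the shift scatters in the class and says nothing of a model's accuracy. This step's barrier by the rule is 15.2 kcal/mol plus 1.5 kcal/mol, which is 16.7 kcal/mol; computed in the conductor-like model of toluene, the barrier is 17.0 kcal/mol, a distance of 0.3 kcal/mol, inside the margin; the barrier in the gas phase, left as it is, lies 1.8 kcal/mol from the value computed in the conductor-like model of toluene.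

How often such an estimate holds was counted on some computed cases of the class; for further cases it may hold less often.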